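What happens in the step `C[Si:9](C)(C)[N:5](c1ccc(C#N)cc1)[CH:4]=[O:6]>>C[Si:9](C)(C)[O:6]/[CH:4]=[N:5]/c1ccc(C#N)cc1`, and what does the calculation give for its barrier?

Start with the bonds that have to be made and broken: Si9-O6 has to be made, and Si9-N5 has to be broken. The step drawn here, read from left to right, is a 1,3-shift of a silyl group from nitrogen to oxygen.

Let us look at the reactant. It is a formamide, and its nitrogen, N5, carries three groups: the trimethylsilyl group through Si9, the formyl carbon C4, and an aryl ring. That ring is a benzene ring with a cyano group para to N5. C4 bears one hydrogen and is doubly bonded to O6, while N5-C4 is drawn as a single bond. Si9 bears three methyl groups as well as its bond to N5. The atoms N5, C4 and O6 form a chain, and Si9 stands on the N5 end of that chain in the reactant and on the O6 end in the product.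

Inside the chain, N5-C4 rises to a double bond and C4-O6 drops to a single bond. New in the product are the Si9-O6 bond and the N5-C4 double bond, which is drawn as the E isomer. O6 now bears Si9 and C4, C4 keeps its hydrogen, and N5 now bears C4 and the aryl ring. Reactant and product have the same atoms and carry no formal charge as drawn. The cyano group, the aryl ring and the three methyl groups appear unchanged on both sides.

Both barriers are electronic energies in the gas phase, counted from the reactant at its lowest located minimum, on geometries from B3LYP-D3(BJ)/def2-SVP. Between B3LYP/def2-SVP and B3LYP-D3(BJ)/def2-SVP this step's barrier moves by +1.3 kcal/mol: from 18.3 kcal/mol to 19.6 kcal/mol. Over 77 steps of the class, computed alike, that change has a median of +1.0 kcal/mol; its middle eight tenths run from +0.5 kcal/mol to +1.5 kcal/mol: this step lies inside that span. What to allow for on a next step of this class computed alike: 0.5 kcal/mol around the barrier at B3LYP/def2-SVP with the class's median added, as in eight of ten or more of these steps. On this step itself 18.3 kcal/mol with the median added gives 19.3 kcal/mol, 0.3 kcal/mol from the 19.6 kcal/mol at B3LYP-D3(BJ)/def2-SVP: within that allowance.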